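Which groups sit at the reacting atoms of `C[N+:6](C)([CH2:4][CH3:7])[CH-:1]C#N>>[CH2:7]=[CH2:4].C[N:6](C)[CH2:1]C#N`? N6 bears a positive charge, two methyl groups, the ethyl group whose carbons are C4 and C7, and C1. C1 bears a negative charge, one hydrogen and the cyano group. C4 is the methylene end of the ethyl group, joined to N6, and C7 is its methyl end, with H7 among its three hydrogens.

As drawn, from left to right, this step is an alpha',beta elimination of a free ammonium ylide over five centres, the ylide carbon taking the beta hydrogen, giving an alkene and a tertiary amine.

Which bonds change? Two bonds break, H7-C7 and C4-N6, and one forms, H7-C1. C7-C4 rises to a double bond.

What is new in the products? One molecule is the alkene `[CH2:7]=[CH2:4]`, in which C4 and C7 are each a methylene end. The other is the amine `C[N:6](C)[CH2:1]C#N`: C1 now bears two hydrogens beside the cyano group, and N6, with three carbons on it, is neutral, as is C1.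

The class here is one where one molecule passes through the saddle point; the barriers stand above the reactant at its lowest located minimum, and B3LYP-D3(BJ)/def2-SVP supplied energies, geometries and harmonic frequencies, for an ideal gas at 298.15 K and 1 atm. To the electronic barrier are added the changes in zero-point energy and thermal enthalpy and the entropy term, which is minus the temperature times the change in entropy.

This step's barrier: 15.5 kcal/mol in electronic energy, 11.1 kcal/mol in free energy; the correction is -4.4 kcal/mol. One molecule keeps its translation and nearly all its rotation: the entropy term alone comes to -0.3 kcal/mol.

The median of the corrections over 35 counted steps of this class is -2.9 kcal/mol; between -4.2 kcal/mol and -1.5 kcal/mol lie four of five; the step told here lies under that range.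

The electronic barrier of a further step, lowered by 2.9 kcal/mol, estimates the barrier in free energy; the margin, 1.4 kcal/mol, was enough for at least four in five counted steps. On this step the rule predicts 12.6 kcal/mol, the calculation finds 11.1 kcal/mol, 1.5 kcal/mol away, outside the margin. This step's electronic barrier is better taken from ωB97M-V/def2-TZVP, which on the same geometries gives 26.0 kcal/mol.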